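Start from what sits at the reacting atoms, read straight off the drawing: `C[C:5]#[N+:1][N-:9][C:6](c1ccccc1)=[CH2:8]>>C[C:5]1=[N:1][N:9]=[C:6](c2ccccc2)[CH2:8]1`. As drawn, from left to right, this step is a 1,5-electrocyclisation of an N-vinyl nitrile imine.

Notes on the reactant `[CH2:8]=[C:6]([N-:9][N+:1]#[C:5]C)c1ccccc1`, going along the chain of reacting atoms. C5 carries a methyl group and is triply bonded to N1. N1 bears the formal positive charge and has no substituent beyond its two chain neighbours. It is bonded to N9, which bears the formal negative charge and likewise has no substituent of its own. N9 is attached to C6. C6 carries a phenyl group and is doubly bonded to C8. C8 is the methylene end of the chain, with two hydrogens and nothing else on it. So among the carbons in the chain, C8 is the one that bears hydrogen. The chain reads C5, N1, N9, C6, C8, and its two ends, C5 and C8, are unbonded in the reactant.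

Now the bonds, as drawn. C5-C8 forms, and this new bond joins the two ends of the chain. C5-N1 drops from a triple to a double bond. N9-C6 rises to a double bond. C6-C8 drops to a single bond. The methyl group stays on C5 and the phenyl group stays on C6, and neither group has a bond that changes.

What is new in the product `C[C:5]1=[N:1][N:9]=[C:6](c2ccccc2)[CH2:8]1` is a five-membered ring made of C5, N1, N9, C6 and C8. It carries zero formal charge on every atom, and C8 is now a ring methylene between the methyl-bearing C5 and the phenyl-bearing C6.

Counted from the reactant at its lowest located minimum; in this class one molecule passes through the saddle point; all at B3LYP-D3(BJ)/def2-SVP in the gas phase, the geometries and harmonic frequencies too. Vibrations keep half a quantum each even at absolute zero: the zero-point energy; its change on the way to the saddle point goes into the barrier. A correction of -0.7 kcal/mol leads from 16.7 kcal/mol in electronic energy to 16.0 kcal/mol with zero-point energy. Four in five of 99 counted reactions of the class show a correction from -0.8 kcal/mol to -0.5 kcal/mol, median -0.7 kcal/mol. For a further reaction of the class: its electronic barrier less 0.7 kcal/mol, margin 0.2 kcal/mol: enough in at least four of five counted reactions. For this reaction the median correction gives 16.0 kcal/mol, the computed barrier 16.0 kcal/mol: a gap of 0.0 kcal/mol, inside the margin.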